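Look at the six-membered ring of `C[C:6]1=[CH:3][C@H:5](c2ccccc2)[O:7][C:2](=O)[CH2:9]1`. C5 carries the phenyl group and a hydrogen, and it is bonded to the ring oxygen O7. C6 carries the methyl group and a double bond to C3. C2 is the carbonyl carbon, sitting between O7 and the methylene carbon C9, and C9 closes the ring to C6.

The step as drawn is `C[C:6]1=[CH:3][C@H:5](c2ccccc2)[O:7][C:2](=O)[CH2:9]1>>C[C:6](/[CH:3]=[CH:5]/c1ccccc1)=[CH2:9].O=[C:2]=[O:7]`. As drawn, from left to right, this step is a retro-hetero-Diels-Alder loss of carbon dioxide from a 3,6-dihydro-2-pyranone to a diene. What has to change? C9-C2 breaks and C5-O7 breaks. C9-C6 rises to a double bond, C3-C5 rises to a double bond, and O7-C2 rises to a double bond. C6-C3 drops to a single bond. That leaves you with the diene `C=C(C)/C=C/c1ccccc1` and carbon dioxide.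

The saddle point and the minima on both sides were optimised at B3LYP-D3(BJ)/def2-SVP, and every other level here is a single point on those geometries. So you have two open questions: how high is the barrier at each level, and how many kilocalories separate one level from another?

The level is B3LYP-D3(BJ)/def2-SVP in the gas phase and the energies are given in electronic energy, unless something else is named; a barrier is counted from the reactant at its lowest located minimum.

Start with the barrier where the geometries were found: the calculation gives you a 29.9 kcal/mol barrier in electronic energy above the reactant at its lowest located minimum at B3LYP-D3(BJ)/def2-SVP in the gas phase. Next comes a 29.2 kcal/mol barrier in electronic energy above the reactant at its lowest located minimum at B3LYP/def2-SVP//B3LYP-D3(BJ)/def2-SVP in the gas phase. Change the basis set and you have a 27.9 kcal/mol barrier in electronic energy above the reactant at its lowest located minimum at B3LYP/6-31G(d)//B3LYP-D3(BJ)/def2-SVP in the gas phase. And the remaining two levels? One gives a 34.2 kcal/mol barrier in electronic energy above the reactant at its lowest located minimum at ωB97X-D/def2-TZVP//B3LYP-D3(BJ)/def2-SVP in the gas phase, and the other gives a 37.5 kcal/mol barrier in electronic energy above the reactant at its lowest located minimum at M06-2X/def2-TZVP//B3LYP-D3(BJ)/def2-SVP in the gas phase.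

Now leave the saddle point for the two ends of the step. What separates the ring from the diene and carbon dioxide? You begin with a reaction energy in electronic energy between the separate, relaxed molecules of the two sides at B3LYP-D3(BJ)/def2-SVP in the gas phase that comes to -1.5 kcal/mol. Beside it stands a reaction energy in electronic energy between the separate, relaxed molecules of the two sides at B3LYP/def2-SVP//B3LYP-D3(BJ)/def2-SVP in the gas phase that comes to -7.8 kcal/mol. Then you have a reaction energy in electronic energy between the separate, relaxed molecules of the two sides at B3LYP/6-31G(d)//B3LYP-D3(BJ)/def2-SVP in the gas phase that comes to -6.8 kcal/mol. Next comes a reaction energy in electronic energy between the separate, relaxed molecules of the two sides at ωB97X-D/def2-TZVP//B3LYP-D3(BJ)/def2-SVP in the gas phase that comes to -3.1 kcal/mol. The list closes with a reaction energy in electronic energy between the separate, relaxed molecules of the two sides at M06-2X/def2-TZVP//B3LYP-D3(BJ)/def2-SVP in the gas phase that comes to -1.5 kcal/mol.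

Back to the barrier, with each level set against the geometry's own. What does the dispersion term do? At B3LYP-D3(BJ)/def2-SVP, in electronic energy, the D3(BJ) dispersion term moves the barrier, counted from the reactant at its lowest located minimum, by 0.7 kcal/mol, which counts as about the same. Take the basis sets next: going from B3LYP-D3(BJ)/def2-SVP to B3LYP/6-31G(d)//B3LYP-D3(BJ)/def2-SVP, in electronic energy in the gas phase, lowers the barrier, counted from the reactant at its lowest located minimum, by 1.9 kcal/mol (this shift includes the effect of dropping the dispersion correction). And the other two levels? Going from B3LYP-D3(BJ)/def2-SVP to ωB97X-D/def2-TZVP//B3LYP-D3(BJ)/def2-SVP, in electronic energy in the gas phase, raises the barrier, counted from the reactant at its lowest located minimum, by 4.3 kcal/mol. Finally, going from B3LYP-D3(BJ)/def2-SVP to M06-2X/def2-TZVP//B3LYP-D3(BJ)/def2-SVP, in electronic energy in the gas phase, raises the barrier, counted from the reactant at its lowest located minimum, by 7.6 kcal/mol.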